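`C1C[N+:6]([O-:8])=[CH:2]C1.FC(F)[C:9]#[CH:4]>>FC(F)[C:9]1=[CH:4][C@@H:2]2CCC[N:6]2[O:8]1`

`C1C[N+:6]([O-:8])=[CH:2]C1.COC(=O)C[C:9]#[CH:4]>>COC(=O)C[C:9]1=[CH:4][C@@H:2]2CCC[N:6]2[O:8]1`

Read from left to right, both reactions drawn here are of one class: each is a 1,3-dipolar cycloaddition of a nitrone to an alkyne.

Both reactions start from the same nitrone, a ring of five atoms in which N6 is joined to C2 by a double bond, carries a formal positive charge and holds O8, which carries a formal negative charge; three methylene carbons complete the ring between C2 and N6. Each partner is a terminal alkyne with the triple bond C4-C9, and C4 bears a hydrogen. In each reaction two new bonds form, C2-C4 and O8-C9, and no bond breaks as drawn. C2-N6 drops to a single bond, and C4-C9 is a double bond in the product. The changed group stands on C9, an atom of the new O8-C9 bond. In the difluoromethyl member, C9 carries a carbon bearing two fluorines and one hydrogen; in the (methoxycarbonyl)methyl member, it carries a methylene carbon joined to the carbonyl of a methyl ester. Each product is a neutral bicycle: a new ring of five atoms, C2, C4, C9, O8 and N6, shares the C2-N6 bond with the original ring, and C2 is a stereocentre as drawn.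

Both members' barriers are counted from the separated molecules; the barriers are told in electronic energy, in the gas phase; two barriers that lie 1.0 kcal/mol or less apart count as too close to call; one set of geometries, from B3LYP-D3(BJ)/def2-SVP, serves both levels.

For the difluoromethyl member the barrier at B3LYP/def2-SVP is 9.7 kcal/mol, for the (methoxycarbonyl)methyl member it is 11.7 kcal/mol; the difluoromethyl member's is the lower by 2.0 kcal/mol.

At B3LYP-D3(BJ)/def2-SVP the barrier is 3.6 kcal/mol for the difluoromethyl member and 4.1 kcal/mol for the (methoxycarbonyl)methyl member; the gap, 0.5 kcal/mol, is too close to call.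

From B3LYP/def2-SVP to B3LYP-D3(BJ)/def2-SVP the difluoromethyl member's barrier moves by -6.1 kcal/mol and the (methoxycarbonyl)methyl member's by -7.6 kcal/mol; the (methoxycarbonyl)methyl member's barrier less the difluoromethyl member's makes a gap of +2.0 kcal/mol before the change and of +0.5 kcal/mol after, a move of 1.5 kcal/mol.

For the 266 pairs counted in this class, which 274 reactions make up, by size, the median move is 7.4 kcal/mol for a barrier and 0.6 kcal/mol for a gap, and eight gaps of ten move by 1.1 kcal/mol or less; among the 181 pairs with a called gap at B3LYP/def2-SVP the order is the same at B3LYP-D3(BJ)/def2-SVP for 157, the other way round for 2 and too close to call for 22; this pair is one of those counted.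

If a further pair of this class is in question, the gap at B3LYP/def2-SVP carries over to B3LYP-D3(BJ)/def2-SVP as it is, within 1.1 kcal/mol in eight cases of ten; a barrier by itself moves by 7.4 kcal/mol in the median, at least twice as far as a gap (0.6 kcal/mol); none of these numbers says how accurate either level is.

This pair's gap moves by 1.5 kcal/mol, beyond the 1.1 kcal/mol that eight of ten keep; the difluoromethyl member has the lower barrier at B3LYP/def2-SVP; at B3LYP-D3(BJ)/def2-SVP the two are too close to call.

How often such an estimate holds was counted on some computed cases of the class; for further cases it may hold less often.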